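`O1C(N(C(=O)C1=C(C)C)c1c(cc(c([c:7]1)OC[CH:6]=[CH2:3])Cl)F)=O`

Bonds to track: C6-C7 and C3-C6, in this drawing: `O1C(N(C(=O)C1=C(C)C)c1c(cc(c([c:7]1)OC[CH:6]=[CH2:3])Cl)F)=O>>[c:7]12c(c(F)cc(c1OC[C@H:6]2[CH2:3])Cl)N1C(OC(=C(C)C)C1=O)=O`. C6-C7 forms, and C3-C6 turns into a single bond; no drawn bond breaks. C7 is the aryl carbon with the open valence. One neighbour of C7 carries the ring nitrogen, and the other carries the ether oxygen. That oxygen holds the allyl group through its methylene. C6 is the inner alkene carbon, bonded to that methylene, and C3 is the terminal one. Fluorine sits next to the nitrogen-bearing carbon, chlorine next to the oxygen-bearing carbon. The nitrogen belongs to a five-membered ring with two carbonyl groups and an exocyclic alkene bearing two methyl groups. The new ring in the product has five members: two aryl carbons, the oxygen and two allyl carbons. C3 is a methylene radical on C6 in the product. In kind, the step is an attack of an aryl radical on an allyl group that makes a five-membered ring.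

How close do C6 and C7 come at the saddle point, and how much has C3-C6 changed there? The alkene comes with a C3-C6 distance of 1.32 Å in the path's first minimum. The saddle point has a C6-C7 length of 2.42 Å at the saddle, beside C3-C6 at 1.34 Å at the saddle point. The computed ring closure shows C6-C7 at 1.52 Å at the product end of the path and C3-C6 measuring 1.49 Å at the end of the path.

Now the energies: gas-phase electronic energy is meant, counted from the minimum at the start of the path. The coordinates and energies were computed with a neural network potential, OrbMol v2. How high is the climb? The computation finds a barrier of 1.3 kcal/mol. And where does the step finish? The closure comes with a reaction energy that comes to -37.1 kcal/mol between the two end minima. The path began from one starting conformer. The potential was fitted to ωB97M-V/def2-TZVPD.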